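Here is the step on the board, and you have the structures to go on: `CS(=O)(=O)[N:5]=[N+:1]=[N-:9].CO/[CH:2]=[CH:8]/C>>CO[C@@H:2]1[N:5](S(C)(=O)=O)[N:1]=[N:9][C@H:8]1C`. The forecaster thought of the sulfonyl group straight away, and it reasoned that this group would make the azide strongly electron-poor. The step drawn here, read from left to right, is a 1,3-dipolar cycloaddition of an azide to an alkene. Partner A is `CS(=O)(=O)[N:5]=[N+:1]=[N-:9]`, which bears N1, N5 and N9, and partner B is `C/[CH:8]=[CH:2]/OC`, which bears C2 and C8.

Now read the drawing with me. Two bonds form, N5-C2 and N9-C8. The product is a five-membered ring holding three nitrogens and two carbons. The sulfonyl group sits on N5, the methoxy group on C2 and the methyl group on C8.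

Which ends should pair up, and how strongly? The forecaster expected the methoxy group to push electron density onto C8, which should make C8 the nucleophilic end and C2 the electrophilic one. It reasoned that N9 should be the electrophilic terminus and that N5 should pair with C2. The forecaster expected the strongest early interaction between N9 and C8, with the bond from N5 to C2 trailing. You would then picture a short N9-C8 distance and a clearly longer N5-C2 distance at the saddle point.

How high would the barrier be? The forecaster expected a low electronic barrier for this polarity-matched pairing. It reasoned that the loss of translation and rotation would add a free-energy penalty on top. And where on the path would the transition state stand? The forecaster judged that the forming bonds would still be long next to the final single bonds. It expected the exergonic ring formation to put the transition state on the early side.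

Now turn to the calculation, and begin with the geometry. How long is the contact between N5 and C2? The optimised structure has N5-C2 at 2.41 Å at the transition state. The forecast of 2.45 Å for N5-C2 came out 0.04 Å too long, which counts as a hit. And the other contact? The calculation places N9-C8 at 2.05 Å. The forecast of 2.05 Å for N9-C8 came out exactly right, which counts as a hit. The finished ring carries N5-C2 at 1.48 Å at the product end of the path and N9-C8 at 1.48 Å.

Next comes the bonding itself. The charges are IAO charges and the bond orders are of Wiberg's kind, in the IAO basis, at B3LYP-D3(BJ)/def2-SVP. The saddle point shows N5-C2 with a bond order of 0.17 at the transition state and N9-C8 with a bond order of 0.40. N5-C2 stands at 18% of its change in bond order, and N9-C8 stands at 41% of its change in bond order. The two forming bonds have made 29% of their change in bond order on average. The blind forecast that the transition state would be early holds: this is an early transition state. The path runs in one stage, with a synchronicity of 0.61 at the transition state. At the transition state, N9-C8 is further along than N5-C2. Inside the partners, the same structure shows N5-N1 with a bond order of 1.34 at the transition state, C2-C8 with a bond order of 1.45 and N1-N9 with a bond order of 2.07.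

Now for the energies. What follows is free energy (low modes after Grimme, 1 M) at ωB97M-V/def2-TZVP on geometries from B3LYP-D3(BJ)/def2-SVP in the gas phase, with each barrier counted from the separated molecules, wherever nothing else is named. What do the frontier orbitals offer? Partner B brings the HOMO of partner B at -5.8 eV at B3LYP-D3(BJ)/def2-SVP, and partner A brings the LUMO of partner A at -2.1 eV at B3LYP-D3(BJ)/def2-SVP. The gap from the HOMO of partner A to the LUMO of partner B at B3LYP-D3(BJ)/def2-SVP, 9.1 eV, is larger than the gap from the HOMO of partner B to the LUMO of partner A at B3LYP-D3(BJ)/def2-SVP, 3.7 eV. How much charge crosses between the two? Partner A has taken up 0.29 e of charge at the transition state.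

What does it cost to reach this geometry? The electronic distortion energy of partner B at B3LYP-D3(BJ)/def2-SVP in the gas phase, 8.6 kcal/mol, is smaller than that of partner A, 26.7 kcal/mol. The other term is an electronic interaction energy of -28.0 kcal/mol between the two distorted partners at the transition state at B3LYP-D3(BJ)/def2-SVP in the gas phase. Where does the step end? The calculation gives a reaction energy of -17.3 kcal/mol in free energy (low modes after Grimme, 1 M) between the separate, relaxed molecules of the two sides at ωB97M-V/def2-TZVP//B3LYP-D3(BJ)/def2-SVP in the gas phase.

So how high is the climb, you ask? The electronic figure is a barrier of 7.4 kcal/mol in electronic energy above the separated molecules at B3LYP-D3(BJ)/def2-SVP in the gas phase. The free-energy counterpart is a barrier of 27.1 kcal/mol in free energy (low modes after Grimme, 1 M) above the separated molecules at ωB97M-V/def2-TZVP//B3LYP-D3(BJ)/def2-SVP in the gas phase. The blind forecast of 23.0 kcal/mol for the barrier in free energy (low modes after Grimme, 1 M) above the separated molecules at ωB97M-V/def2-TZVP//B3LYP-D3(BJ)/def2-SVP in the gas phase came out 4.1 kcal/mol too low.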